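Which bonds have to be made and broken in `CC(=O)c1cccc(-[n:6]2[n:4][c:7](C)[o:1][c:2]2=O)c1>>CC(=O)c1cccc([N-:6][N+:4]#[C:7]C)c1.O=[C:2]=[O:1]`? Two bonds break, C7-O1 and N6-C2, and no bond forms between atoms that were unconnected on the left. Three bonds that already exist change their order: C7-N4, C2-O1 and N4-N6.

What holds these atoms in place at the start? The reactant `CC(=O)c1cccc(-[n:6]2[n:4][c:7](C)[o:1][c:2]2=O)c1` contains a five-membered ring. N6 carries the aryl ring and is joined to N4 and C2. C2 bears the carbonyl oxygen and is joined to O1. O1 is joined to C7, and C7 carries a methyl group and is joined to N4. The acetyl group stands meta to N6 on the aryl ring, and none of its bonds changes in this step.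

What do the two cuts remove? Breaking C7-O1 and N6-C2 detaches C2 along with both oxygens attached to it, O1 and the carbonyl oxygen. That fragment is carbon dioxide, `O=[C:2]=[O:1]`. C2-O1 rises to a double bond, so C2 ends up between two double bonds.

What remains of the ring? The remaining atoms form an open chain, `C[C:7]#[N+:4][N-:6]c1cccc(C(C)=O)c1`, running from the aryl ring through N6 and N4 to C7 and its methyl group. N6 bears a formal negative charge and N4 a formal positive charge, so this product is neutral overall. C7-N4 is drawn as a triple bond here. N4-N6 is drawn as a single bond on both sides of the reaction, and its change of order lies in the computed bond orders alone.

So one molecule gives two, with one ring opened at two places in the same step. What does it cost to reach the saddle point of this cleavage?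

Energies are electronic, at B3LYP-D3(BJ)/def2-SVP; the barrier is counted from the minimum at the reactant end of the path; each number in a solvent rests on single points at the gas-phase geometries and is set against the gas phase; 0.5 kcal/mol or less counts as about the same.

The calculation gives this ring cleavage a barrier of 53.1 kcal/mol in the gas phase.

For acetonitrile, the conductor-like model lowers the barrier by 3.6 kcal/mol; SMD lowers it by 3.4 kcal/mol.

For toluene, the conductor-like model lowers the barrier by 1.9 kcal/mol; SMD lowers it by 1.9 kcal/mol.

Acetonitrile leaves the barrier 1.7 kcal/mol below where toluene leaves it, both in the conductor-like model.

The charges are IAO charges.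

The labelled atoms are the ring atoms as drawn, N6, N4, C7, O1 and C2, and the bonds that change at them are C7-O1 and N6-C2, which break, and C7-N4, C2-O1 and N4-N6, whose bond orders change.

Signs aside, the labelled atoms bear about as much charge at the transition state as at the reactant end of the path.

Take 100 steps computed alike whose labelled atoms bear about as much charge, signs aside, at the transition state: acetonitrile in the conductor-like model lowers the barrier in 46 of them, leaves it about the same in 36 and raises it in 18; this step is among the 46 with the lower barrier; in SMD acetonitrile lowers this step's barrier.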